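`COC[C:5](=[O:4])[CH2:7][B:3](C)C`

On the left, the methylene carbon C7 carries the boron atom B3, and B3 carries two methyl groups. C7 is joined to the carbonyl carbon C5, whose oxygen is O4. The remaining neighbour of C5 is a methoxymethyl group. So boron sits on the carbon next to the carbonyl, and O4 is two bonds away from C7 through C5.

The step as drawn is `COC[C:5](=[O:4])[CH2:7][B:3](C)C>>COC[C:5]([O:4][B:3](C)C)=[CH2:7]`.

As drawn, from left to right, this step is a 1,3-shift of boron from carbon to oxygen in an alpha-boryl ketone.

Reading the two sides, B3-O4 forms and B3-C7 breaks. C7-C5 rises to a double bond and C5-O4 drops to a single bond.

From the structures one would expect the lone pairs on O4 to reach for the electron-deficient boron. The forecaster reasoned that this contact could begin before B3-C7 was seriously stretched, so B3-O4 should form ahead of the break at B3-C7. The forecaster pictured one concerted passage with a single transition state and no intermediate. The forecaster expected a strong boron-oxygen bond to outweigh the lost boron-carbon bond, so the step should run distinctly downhill. That downhill run and the easy first contact should place the transition state early. Alongside this, the forecaster judged a figure for the barrier from the structures alone.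

Now for the path itself. For the energies along the way, barriers are counted from the minimum at the reactant end of the path; unless something else is named they are given in electronic energy, in the gas phase, at B3LYP-D3(BJ)/def2-SVP. For the bonds, by bond order is meant the Wiberg bond order in the IAO basis.

Look at boron and its two neighbours, O4 and C7. 25% into the stretch of the path in which the bonds change, the electronic energy at B3LYP-D3(BJ)/def2-SVP in the gas phase stands at 8.8 kcal/mol above the minimum at the reactant end of the path; B3-O4 is 1.80 Å long (bond order 0.47), B3-C7 is 1.68 Å long (0.82).

Where does the transition state lie? The transition state comes at 37% of the stretch of the path in which the bonds change. The blind forecast that the transition state would be early does not hold: judged by how far the bond changes have come at the transition state, 48% on average (under 40% early, over 60% late), the transition state is central; the per cent of the stretch says where it lies on the way, which is another measure.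

Do B3-O4 and B3-C7 change together or one after the other? B3-O4 is half changed at 33% of the stretch of the path in which the bonds change, and B3-C7 is half changed at 40% of that stretch. At the transition state, B3-C7 is less advanced than B3-O4. The blind forecast that B3-O4 would change before B3-C7 along the path has the numbers leaning in its favour: they put B3-O4 ahead, though not by enough on every measure for a firm call.

Now the shape of the path. The forecast that the path would run in one stage holds: the path runs in one stage.

How high is the climb? The computed climb comes out as an 8.8 kcal/mol barrier in electronic energy above the minimum at the reactant end of the path at ωB97M-V/def2-TZVP//B3LYP-D3(BJ)/def2-SVP in the gas phase. Beside it stands a 10.7 kcal/mol barrier in electronic energy above the minimum at the reactant end of the path at B3LYP-D3(BJ)/def2-SVP in the gas phase. The blind forecast of 12.0 kcal/mol for the barrier in electronic energy above the minimum at the reactant end of the path at B3LYP-D3(BJ)/def2-SVP in the gas phase came out 1.3 kcal/mol too high, which counts as a hit.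

Look once again at boron, with O4 on one side and C7 on the other. 98% into the stretch of the path in which the bonds change, the electronic energy at B3LYP-D3(BJ)/def2-SVP in the gas phase stands at 10.5 kcal/mol below the minimum at the reactant end of the path; B3-O4 is 1.39 Å long (bond order 1.08), B3-C7 is 2.86 Å long (0.03).

At 98% of that stretch the path is not yet at its end: the energy there lies 7.2 kcal/mol above the minimum at the product end of the path. The calculation gives a reaction energy of -17.7 kcal/mol in electronic energy between the minima at the two ends of the path at B3LYP-D3(BJ)/def2-SVP in the gas phase.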